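`Cc1ccc([C@@H:5]([O:7][C:2](C)=[O:9])[CH3:6])cc1`

Notes to self: one ester, one step. C5 is the carbon to look at. It carries the benzene ring, which has a methyl group para to it, plus the ester oxygen O7, one hydrogen and the methyl carbon C6. C5 is a stereocentre as drawn. C6 is bonded to C5 and holds three hydrogens, and H6 is the one that moves. O7 joins C5 to the acyl carbon C2, which carries a methyl group and the doubly bonded O9. Counting along the chain, H6, C6, C5, O7, C2 and O9 stand in a row, with H6 and O9 at its two ends.

Drawn in full, the step is `Cc1ccc([C@@H:5]([O:7][C:2](C)=[O:9])[CH3:6])cc1>>C[C:2]([OH:9])=[O:7].Cc1ccc([CH:5]=[CH2:6])cc1`.

The step drawn here, read from left to right, is an ester pyrolysis (syn elimination of an acid from a carboxylic or carbonic ester).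

Across the arrow, H6 moves from C6 to O9 and the one reactant splits into the acid and the ring with its new vinyl group. H6-O9 forms, H6-C6 breaks and C5-O7 breaks. C6-C5 rises to a double bond, which is the vinyl group. O7-C2 rises to a double bond and C2-O9 drops to a single bond, so the two oxygens on C2 swap roles: O9, doubly bonded in the reactant, carries H6 in the acid, and O7 is the doubly bonded one there. At the transition state the reacting atoms form a ring of six atoms: H6, O9, C2, O7, C5 and C6.

Conventions for these notes: unless something else is named, an energy here is an electronic energy at B3LYP-D3(BJ)/def2-SVP in the gas phase, and a barrier is counted from the minimum at the reactant end of the path. Charges are IAO charges and bond orders are Wiberg bond orders in the IAO basis.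

Eyes on H6 between C6 and O9, and on C5 and O7. 2% into the stretch of the path in which the bonds change, the electronic energy at B3LYP-D3(BJ)/def2-SVP in the gas phase stands at 17.4 kcal/mol above the minimum at the reactant end of the path; H6-O9 is 1.95 Å long (bond order 0.03), H6-C6 is 1.09 Å long (0.91), C5-O7 is 1.60 Å long (0.81).

Where on the path does the transition state lie? The transition state lies at 65% of the stretch of the path in which the bonds change.

How high does it stand? The calculation gives a 39.8 kcal/mol barrier in electronic energy above the minimum at the reactant end of the path at B3LYP-D3(BJ)/def2-SVP in the gas phase. Right beside it goes a 45.7 kcal/mol barrier in electronic energy above the minimum at the reactant end of the path at ωB97M-V/def2-TZVP//B3LYP-D3(BJ)/def2-SVP in the gas phase.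

How far have the bond changes come at that saddle point? Judged by how far the bond changes have come at the transition state, 50% on average (under 40% early, over 60% late), the transition state is central; the per cent of the stretch says where it lies on the way, which is another measure. The path has a single stage.

Back to H6, now between C6 and O9, and to O7 on C5. 75% into the stretch of the path in which the bonds change, the electronic energy at B3LYP-D3(BJ)/def2-SVP in the gas phase stands at 32.3 kcal/mol above the minimum at the reactant end of the path; H6-O9 is 1.11 Å long (bond order 0.60), H6-C6 is 1.54 Å long (0.23), C5-O7 is 2.21 Å long (0.11). At 75% of that stretch the path is not yet at its end: the energy there lies 23.9 kcal/mol above the minimum at the product end of the path. The step has an 8.4 kcal/mol reaction energy in electronic energy between the minima at the two ends of the path at B3LYP-D3(BJ)/def2-SVP in the gas phase.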